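`N#C[C:1]1=[C:10](C#N)[C@:8]2(c3cc(F)cc(F)c3)[CH:2]=[CH:6][C@H:9]1[CH2:11][CH2:7]2`

Reading the drawing of this step, starting from the groups: C1 and C10 each carry a cyano group, C8 carries a phenyl ring with two fluorine atoms, C9 carries one hydrogen, and C7 and C11 are methylene carbons: `N#C[C:1]1=[C:10](C#N)[C@:8]2(c3cc(F)cc(F)c3)[CH:2]=[CH:6][C@H:9]1[CH2:11][CH2:7]2>>N#C[c:1]1[c:10](C#N)[c:8](-c2cc(F)cc(F)c2)[cH:2][cH:6][cH:9]1.[CH2:11]=[CH2:7]`.

The step drawn here, read from left to right, is a retro-Diels-Alder loss of an alkene from a bicyclooctadiene to an arene.

C8 and C9 are the two bridgeheads of the reactant. Three bridges run between them: C10 and C1, joined by a double bond; C2 and C6, also joined by a double bond; and C7 and C11, joined by a single bond. On the first bridge, C10 is bonded to C8 and C1 to C9. On the second, C2 is bonded to C8 and C6 to C9. On the third, C7 is bonded to C8 and C11 to C9. The two bonds that break are C8-C7 and C9-C11. They tie the saturated bridge to the bridgeheads, and with them gone that bridge leaves as the alkene `[CH2:11]=[CH2:7]`, in which C11-C7 rises to a double bond. The six carbons C1, C10, C8, C2, C6 and C9 make up one six-membered ring of the arene `N#C[c:1]1[cH:9][cH:6][cH:2][c:8](-c2cc(F)cc(F)c2)[c:10]1C#N`. C8-C10, C8-C2, C1-C9 and C9-C6, drawn single in the reactant, are ring bonds of that arene. C10-C1 and C6-C2, drawn double in the reactant, are ring bonds of it as well.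

The geometries are those optimised in the gas phase, and a solvent model enters by single-point energies on them; each barrier stands above the reactant at its lowest located minimum; the barriers told here are electronic energies, all at B3LYP-D3(BJ)/def2-SVP. This step has a barrier of 30.1 kcal/mol in the gas phase and one of 29.8 kcal/mol in a conductor-like polarizable continuum model of toluene: the change of medium shifts the barrier by -0.3 kcal/mol. Across the 158 steps counted in this class, the median shift of the barrier is -0.4 kcal/mol; eight of ten lie between -0.6 kcal/mol and -0.1 kcal/mol; this step belongs to those counted and lies within that span. Where a further step of this class comes in, the class's rule gives that step's barrier in the conductor-like model of toluene as the one in the gas phase less 0.4 kcal/mol, the margin being 0.3 kcal/mol, the span's greatest distance from the median; that margin is on the change of medium alone; at 0.3 kcal/mol the margin is over half of the median's 0.4 kcal/mol: the rule says which way the barrier shifts rather than how far. With this step's own numbers the rule reads 30.1 kcal/mol less 0.4 kcal/mol, or 29.7 kcal/mol; the calculation in the conductor-like model of toluene gives 29.8 kcal/mol, so that 0.1 kcal/mol lies between the two, inside the margin; with nothing taken off the gap would be 0.3 kcal/mol.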